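How high is the barrier of this step, and what margin do I keep on a further reaction of its class?

Let us begin with the groups that sit on the reacting atoms, in the reaction as drawn: `Cc1ccc([C:3](=O)[O:8]/[CH:1]=[CH:6]\[CH:7]=[N:5]\C)cc1>>Cc1ccc([C:3](=O)[N:5](C)/[CH:7]=[CH:6]\[CH:1]=[O:8])cc1`. As drawn, from left to right, this step is a 1,5-shift of an acyl group from oxygen to nitrogen.

The acyl group here is a para-methylbenzoyl group. Its carbon, C3, carries a carbonyl oxygen and a benzene ring, and that ring bears a methyl group in the para position. In the reactant, the third neighbour of C3 is O8, and these two atoms belong to an ester. On its other side O8 is bonded to C1, the start of a chain of three carbon atoms, C1, C6 and C7, each of which bears one hydrogen. C1 is joined to C6 by a double bond, C6 is joined to C7 by a single bond, and C7 is joined to N5 by a double bond. N5 closes the chain as the nitrogen of an imine and carries a methyl group. The chain from O8 to N5 therefore holds five atoms, with C3 standing on its oxygen end. The drawing shows a neutral molecule with no formal charges.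

At C3, N5-C3 forms and O8-C3 breaks. C3 has three neighbours on each side of the arrow: the carbonyl oxygen, the benzene ring, and O8 on the left or N5 on the right. Along the chain, C7-C6 rises to a double bond and C1-O8 rises to a double bond, while N5-C7 drops to a single bond and C6-C1 drops to a single bond. The hydrogens on C1, C6 and C7 and the methyl group on N5 keep their places.

The product, `Cc1ccc([C:3](=O)[N:5](C)/[CH:7]=[CH:6]\[CH:1]=[O:8])cc1`, has two new functions: N5 now bears C3 as the nitrogen of a tertiary amide, and C1 now bears a double-bonded O8 and one hydrogen as an aldehyde.

B3LYP-D3(BJ)/def2-SVP for energies, geometries and harmonic frequencies alike, an ideal gas at 298.15 K and 1 atm; in this class one molecule passes through the saddle point, and barriers count from the reactant at its lowest located minimum.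

Added here are the changes in zero-point energy and thermal enthalpy and the entropy term, which is minus the temperature times the change in entropy.

13.6 kcal/mol in electronic energy, 15.4 kcal/mol in free energy: a correction of +1.8 kcal/mol.

One molecule keeps its translation and nearly all its rotation: the entropy term alone comes to +2.8 kcal/mol.

Over 96 counted reactions of the class: a median of +2.0 kcal/mol, +1.2 kcal/mol to +2.5 kcal/mol for four in five; here it lies inside that range.

Among these reactions a correction of +2.0 kcal/mol brought the electronic barrier to the one in free energy, within a margin of 0.8 kcal/mol, in at least four cases in five.

This reaction's own sum, 15.6 kcal/mol, misses the computed 15.4 kcal/mol by 0.2 kcal/mol: inside the margin.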